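`C[C@@H]1[O:2][CH2:7][CH2:9]1`

Three bonds change as drawn in this step: C9-C7 breaks, C7-H7 breaks, and C9-H7 forms. The reactant `C[C@@H]1[O:2][CH2:7][CH2:9]1` is a four-membered ring made of one oxygen atom and three carbon atoms. O2 is bonded to C7 and to the ring carbon that bears the methyl group; C9 is the methylene group that joins C7 to that carbon. Cutting C9-C7 opens the ring, and the hydrogen H7 passes from C7 to its former neighbour C9. In the product `CC([O+:2]=[CH-:7])[CH3:9]` C9 has become a methyl group, so the carbon next to O2 now carries two methyl groups. C7 keeps a single hydrogen and is attached to O2 alone, drawn with a double bond, a positive formal charge on O2 and a negative one on C7. The whole change is written `C[C@@H]1[O:2][CH2:7][CH2:9]1>>CC([O+:2]=[CH-:7])[CH3:9]`. At the saddle point the reacting atoms form a ring of three atoms, C7, H7 and C9.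

The saddle point and the minima on both sides of it were optimised at B3LYP-D3(BJ)/def2-SVP, and each further level enters as a single point on those geometries. Two questions are open. How high does the saddle point lie above the closed ring? How does that height respond when the level of the energy is exchanged while the geometries stay as they are? The convention comes before any value: barriers are counted from the minimum at the reactant end of the path; unless something else is named they are given in electronic energy, in the gas phase, at B3LYP-D3(BJ)/def2-SVP.

For the barrier the calculation gives the following account: on the geometries optimised at B3LYP-D3(BJ)/def2-SVP, the saddle point's and those of the minima on both sides, the barrier in electronic energy above the minimum at the reactant end of the path in the gas phase comes to 86.2 kcal/mol at B3LYP/def2-SVP, 86.1 kcal/mol at ωB97M-V/def2-TZVP and 85.9 kcal/mol at B3LYP-D3(BJ)/def2-SVP.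

The reaction energies are given at the same levels. With the plain functional the calculation gives a reaction energy of 45.7 kcal/mol in electronic energy between the minima at the two ends of the path at B3LYP/def2-SVP//B3LYP-D3(BJ)/def2-SVP in the gas phase. The geometry's own level yields a reaction energy of 45.6 kcal/mol in electronic energy between the minima at the two ends of the path at B3LYP-D3(BJ)/def2-SVP in the gas phase. The third functional, with its own basis set, gives a reaction energy of 45.5 kcal/mol in electronic energy between the minima at the two ends of the path at ωB97M-V/def2-TZVP//B3LYP-D3(BJ)/def2-SVP in the gas phase.

The shifts of the barrier against the geometry's own level come next. As for the dispersion term, at B3LYP-D3(BJ)/def2-SVP, in electronic energy, the D3(BJ) dispersion term moves the barrier, counted from the minimum at the reactant end of the path, by 0.3 kcal/mol, which counts as about the same. As for the change of functional and basis set, going from B3LYP-D3(BJ)/def2-SVP to ωB97M-V/def2-TZVP//B3LYP-D3(BJ)/def2-SVP, in electronic energy in the gas phase, moves the barrier, counted from the minimum at the reactant end of the path, by 0.2 kcal/mol, which counts as about the same.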